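A: The forecaster thought at once of an internal proton shift. The starting structure is `[NH+:8]#[N+:9][C-:3]([NH2:6])[N:4]([NH-:5])CN`, and the product is `[H]/[N:6]=[C:3](\[N:9]=[N:8]\[H])[N:4]([NH2:5])CN`. As drawn, H6 sits on N6, which is attached to C3. N5 carries a formal negative charge and hangs off N4, which is also attached to C3.

B: Which bonds have to change, read off the drawing alone?

A: N6-H6 breaks and N5-H6 forms. The drawing also turns C3-N6 from single to double and N8-N9 from triple to double. The labelled version makes the atoms easy to trace: `NC[N:4]([NH-:5])[C-:3]([N+:9]#[NH+:8])[NH2:6]>>[H]/[N:8]=[N:9]/[C:3](=[N:6]\[H])[N:4](CN)[NH2:5]`.

B: And what did the forecaster build on that?

A: The forecaster pictured H6 crossing within a small cyclic array of atoms. It reasoned that the angle at H6 would be bent away from linear, and that this bending should be the main cost of the step.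

B: What about the push from the electrons?

A: The forecaster reasoned that placing H6 on N5 would quench a localized anion. It thought that the lone pair left on N6 could then push into C3, and that the formal charges of the drawing would vanish into a neutral conjugated framework. The forecaster concluded that the step should release a lot of energy.

B: How did that feed into the height of the barrier and the place of the saddle point?

A: The forecaster argued that so strong a driving force should put the transition state early and keep it low. It expected the barrier to be governed by the bent geometry and not by any electronic cost.

B: And the two distances to H6?

A: In an early saddle point, the forecaster reasoned, the breaking bond should be stretched only slightly. It expected the forming bond to be still long.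

B: Good. Then the geometry, starting with the bond that goes. What is its length when the path sets out?

A: The optimised structure has N6-H6 measuring 1.02 Å at the reactant end of the path. At the saddle point the calculation finds N6-H6 measuring 1.23 Å at the transition state. On this distance, the forecast of 1.18 Å for N6-H6 came out 0.05 Å too short, which counts as a hit.

B: And the partner bond to N5?

A: Here the computed structure shows N5-H6 measuring 1.37 Å. The forecast of 1.32 Å for N5-H6 came out 0.05 Å too short, which counts as a hit. Once the transfer is complete, the path ends with N5-H6 measuring 1.02 Å at the product end of the path.

B: Is the saddle point truly the motion of H6 between the two nitrogens?

A: It carries a single imaginary frequency of 1560i cm-1. Within that mode, of the stretching of the two forming and breaking bonds in the imaginary mode, N5-H6 makes up 57%.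

B: Lengths are one gauge. What do the bond orders say, and how are they defined?

A: A word on definitions: by bond order is meant the Wiberg bond order in the IAO basis, by charge the IAO charge, at B3LYP-D3(BJ)/def2-SVP. With that, the saddle point has a bond order of 0.50 for N6-H6 at the transition state and a bond order of 0.40 for N5-H6.

B: How far along is each of the two bonds, then?

A: N6-H6 has made 43% of its change in bond order, and N5-H6 has made 42% of its change in bond order. On average the two forming and breaking bonds stand at 43% of their change in bond order.

B: What does that make of the position of the transition state?

A: The blind forecast that the transition state would be early does not hold: this is a central transition state.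

B: Do the charges on the three atoms shift on the way up?

A: For the hydrogen, the calculation has a charge of 0.27 e on H6 at the reactant end of the path and a charge of 0.26 e on H6 at the transition state. The acceptor nitrogen carries a charge of -0.48 e on N5 at the reactant end of the path and a charge of -0.51 e on N5 at the transition state. The nitrogen that gives up H6 shows a charge of -0.50 e on N6 at the reactant end of the path and a charge of -0.51 e on N6 at the transition state.

B: Now the energies. On what footing are they quoted?

A: The convention comes before any value: energies are given in electronic energy at ωB97M-V/def2-TZVP//B3LYP-D3(BJ)/def2-SVP in the gas phase, unless something else is named, and a barrier is counted from the minimum at the reactant end of the path.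

B: What separates the two ends of the path?

A: The computed profile yields a reaction energy in electronic energy between the minima at the two ends of the path at ωB97M-V/def2-TZVP//B3LYP-D3(BJ)/def2-SVP in the gas phase that comes to -22.3 kcal/mol.

B: And the climb to the saddle point?

A: The step has an 11.3 kcal/mol barrier in electronic energy above the minimum at the reactant end of the path at ωB97M-V/def2-TZVP//B3LYP-D3(BJ)/def2-SVP in the gas phase. As for that height, the blind forecast of 12.0 kcal/mol for the barrier in electronic energy above the minimum at the reactant end of the path at ωB97M-V/def2-TZVP//B3LYP-D3(BJ)/def2-SVP in the gas phase came out 0.7 kcal/mol too high, which counts as a hit.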